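How far along its path does the saddle point lie in this reaction: `CC(C)C[C:10](=[O:4])[CH:7]=[C:3]=[O:9].CO[C:2]#[CH:5]>>CO[c:2]1[c:3](=[O:9])[cH:7][c:10](CC(C)C)[o:4][cH:5]1`?

Two bonds have to be made, O4-C5 and C3-C2, and the remaining changes are changes of bond order between atoms that stay joined.

As drawn, from left to right, this step is a [4+2] cycloaddition of an alpha-oxoketene with an alkyne to a 4H-pyran-4-one.

Begin with the alpha-oxoketene, `CC(C)C[C:10](=[O:4])[CH:7]=[C:3]=[O:9]`. Its reacting chain runs from the ketone oxygen O4 to the ketone carbon C10, on to C7, which carries one hydrogen, and then to the ketene carbon C3, which also holds O9. C10 bears an isobutyl group, attached through its methylene carbon, and that group stands right beside O4.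

The alkyne, `CO[C:2]#[CH:5]`, brings two atoms to the reaction. C2 bears the methoxy group, and C5 bears a hydrogen.

Now join the ends of the two molecules. The ketone oxygen O4 takes the hydrogen-bearing alkyne carbon C5, and O4-C5 forms. The ketene carbon C3 takes the methoxy-bearing alkyne carbon C2, and C3-C2 forms.

The drawn bonds of the chain shift in the same step. O4-C10 drops to a single bond, C10-C7 rises to a double bond, and C7-C3 drops to a single bond. In the alkyne, C5-C2 drops to a double bond.

The product, `CO[c:2]1[cH:5][o:4][c:10](CC(C)C)[cH:7][c:3]1=[O:9]`, has a six-membered ring with one oxygen in it. Walk round that ring from the oxygen: O4, then C5 with its hydrogen, then C2 with the methoxy group, then C3 with O9 outside the ring, then C7 with its hydrogen, then C10 with the isobutyl group, and back to O4.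

Look again at the two new bonds and what stands on their atoms. At C3-C2, the methoxy group sits on C2 and O9 sits on C3, while C7 is the neighbour of C3 in the chain. At O4-C5, C5 carries a hydrogen and O4 carries no group of its own, while its neighbour C10 holds the isobutyl group.

Counted from the complex of the two partners, the energies are electronic, at B3LYP-D3(BJ)/def2-SVP in the gas phase; how far a bond has come is measured by the share made of its change in Wiberg bond order from end to end of the path. 22.6 kcal/mol up to the saddle point, -61.5 kcal/mol from end to end of the path. The saddle point has O4-C5 at 2.17 Å (bond order 0.21) and C3-C2 at 2.14 Å (bond order 0.29). On the mean the two forming bonds have come 24% of their way at the saddle point; the 244 steps of its class computed alike show a median of 24%, eight of ten between 15% and 27%: this step lies inside that span. These steps split at their median reaction energy, -58.4 kcal/mol: the more downhill half has its saddle points at a median of 23%, the other half at 25%: in this class the bonds have come less far at the saddle points of the more downhill steps; this step is of the more downhill half. Three classes, computed alike and ordered by their median reaction energies, each with that median and, behind it, the median of how far the bonds have come at its saddle points: this step's own class, 244 steps: -58.4 kcal/mol, 24%; 216 steps of the kind a four-electron ring opening of a 2H-oxete: -27.6 kcal/mol, 48%; 47 steps of the kind a [3,3]-sigmatropic shift of an allylic azide (Winstein rearrangement): +3.7 kcal/mol, 53%. In 0 of every 100 steps of this step's class the bond that stands in O4-C5's place is further along at the saddle point than the one in C3-C2's, in 67 the other way round; in 33 the two are level or no call can be made; for this step no call can be made. On a next step of this step's class allow for 9 points to either side of the class's median: eight of ten or more of its steps lie within that; less far the more downhill that next step is.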